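`Cl[C:1]([CH:6]=[CH2:4])=[CH2:9].C=CC(=O)[CH:2]=[CH2:3]`

Notes to self on the ring of six atoms where everything happens: C1, C6, C4, C2, C3 and C9 make up the ring of reacting atoms at the saddle point. Four of them come from the chlorodiene `Cl[C:1]([CH:6]=[CH2:4])=[CH2:9]`, where the chlorine stands on C1. The other two, C2 and C3, are one vinyl arm of the divinyl ketone `C=CC(=O)[CH:2]=[CH2:3]`, with C2 being the carbon attached to the carbonyl group.

Reading the bonds off the structures: C4-C2 forms and C9-C3 forms. C6-C1 rises to a double bond. C4-C6 drops to a single bond, C1-C9 drops to a single bond, and C2-C3 drops to a single bond. What comes out is the cyclohexene `C=CC(=O)[C@H:2]1[CH2:4][CH:6]=[C:1](Cl)[CH2:9][CH2:3]1`, with chlorine still on C1 and the remaining enone side chain on C2. The saddle point is the exo one, with the ketone's carbonyl group s-cis to the reacting C2-C3 double bond. Its geometry, and the geometries of the minima on both sides, were optimised at B3LYP-D3(BJ)/def2-SVP in the gas phase; each of the other levels is a single point on those geometries.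

Questions I want answered for later. How high is the barrier at the level of the geometries? What does each other level give for this same saddle point? Which way does each shift go, and by how much?

Convention before any number: unless something else is named, an energy here is an electronic energy at B3LYP-D3(BJ)/def2-SVP in the gas phase, and a barrier is counted from the separated molecules.

Barriers, in one go: on the geometries optimised at B3LYP-D3(BJ)/def2-SVP, the saddle point's and those of the minima on both sides, the barrier in electronic energy above the separated molecules in the gas phase comes to 7.9 kcal/mol at B3LYP-D3(BJ)/def2-SVP, 15.6 kcal/mol at B3LYP/6-31G(d), 16.5 kcal/mol at B3LYP/def2-SVP, 6.9 kcal/mol at B3LYP-D3(BJ)/6-31G(d), 10.7 kcal/mol at B3LYP-D3(BJ)/def2-TZVP and 13.3 kcal/mol at M06-2X/def2-TZVP.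

Reaction energies, same order of levels. The geometry's own level yields a reaction energy of -46.8 kcal/mol in electronic energy between the separate, relaxed molecules of the two sides at B3LYP-D3(BJ)/def2-SVP in the gas phase. Next I have a reaction energy of -40.4 kcal/mol in electronic energy between the separate, relaxed molecules of the two sides at B3LYP/6-31G(d)//B3LYP-D3(BJ)/def2-SVP in the gas phase. Then there is a reaction energy of -39.7 kcal/mol in electronic energy between the separate, relaxed molecules of the two sides at B3LYP/def2-SVP//B3LYP-D3(BJ)/def2-SVP in the gas phase. With the dispersion-corrected name and the Pople basis I note a reaction energy of -47.5 kcal/mol in electronic energy between the separate, relaxed molecules of the two sides at B3LYP-D3(BJ)/6-31G(d)//B3LYP-D3(BJ)/def2-SVP in the gas phase. The triple-zeta single point has a reaction energy of -39.9 kcal/mol in electronic energy between the separate, relaxed molecules of the two sides at B3LYP-D3(BJ)/def2-TZVP//B3LYP-D3(BJ)/def2-SVP in the gas phase. For the remaining level the entry is a reaction energy of -46.6 kcal/mol in electronic energy between the separate, relaxed molecules of the two sides at M06-2X/def2-TZVP//B3LYP-D3(BJ)/def2-SVP in the gas phase.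

Now the shifts of the barrier against the geometry's own level, again in that order. To start, in electronic energy in the gas phase, the change from B3LYP-D3(BJ)/def2-SVP to B3LYP/6-31G(d)//B3LYP-D3(BJ)/def2-SVP raises the barrier, counted from the separated molecules, by 7.6 kcal/mol. Likewise, in electronic energy in the gas phase, the change from B3LYP-D3(BJ)/def2-SVP to B3LYP/def2-SVP//B3LYP-D3(BJ)/def2-SVP raises the barrier, counted from the separated molecules, by 8.6 kcal/mol. Moving on, in electronic energy in the gas phase, the change from B3LYP-D3(BJ)/def2-SVP to B3LYP-D3(BJ)/6-31G(d)//B3LYP-D3(BJ)/def2-SVP moves the barrier, counted from the separated molecules, by 1.0 kcal/mol, which counts as about the same. For the triple-zeta basis, in electronic energy in the gas phase, the change from B3LYP-D3(BJ)/def2-SVP to B3LYP-D3(BJ)/def2-TZVP//B3LYP-D3(BJ)/def2-SVP raises the barrier, counted from the separated molecules, by 2.8 kcal/mol. And to finish, in electronic energy in the gas phase, the change from B3LYP-D3(BJ)/def2-SVP to M06-2X/def2-TZVP//B3LYP-D3(BJ)/def2-SVP raises the barrier, counted from the separated molecules, by 5.4 kcal/mol.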